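A: Looking at `CC1(C)C=Cc2c(O1)cc(c([C@@H]([N:9]1CCCC1)C)c2)OC.C[CH2:6][Br:4]>>c1c(OC)c(cc2c1OC(C=C2)(C)C)[C@H](C)[N+:9]1(CCCC1)[CH2:6]C.[Br-:4]`, the forecaster reasoned that N9 would attack C6 from behind the carbon-bromine bond. As drawn, the step is a displacement of halide from an alkyl halide by a tertiary amine.

B: What changes in the drawing?

A: N9-C6 forms and C6-Br4 breaks. N9 sits in a five-membered ring and carries a benzylic carbon with a methyl group. In the product N9 bears a positive charge and Br4 is a bromide ion.

B: What would that mean for the height of the saddle point?

A: The forecaster reasoned that two neutral molecules would give separated ions. It argued that only the attraction between the emerging ammonium centre and the departing bromide could stabilize the charges at the transition state. The step should be uphill toward its saddle point for that reason.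

B: And the partners themselves?

A: The forecaster judged N9 a fairly basic nitrogen, its alkyl groups tied back by the ring. It expected the branched benzylic carbon on N9 and the methyl group on C6 to make the approach harder. The aryl system should offset some of that cost. Attraction between the partners should reduce the apparent barrier.

B: What did it want from the geometry?

A: It pictured a late transition state, with bromide well departed and the new bond largely formed. It expected C6-Br4 to be stretched from its normal length. It expected N9-C6 to stay longer than in the product, with pressure around N9 keeping that bond from getting shorter.

B: Now the calculation. How high is the saddle point?

A: Behind both geometries and energies stands a neural network potential, OrbMol v2. Values are gas-phase electronic energy, measured from the separate molecules, save where noted. For this step the climb comes out as a 22.4 kcal/mol barrier. The blind forecast of 21.0 kcal/mol for the barrier proved 1.4 kcal/mol too low. The barrier comes from a single initial conformer.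

B: How do the two bonds look at the transition state?

A: The charges and the Wiberg bond orders stem from GFN2-xTB. The saddle point carries an N9-C6 bond order of 0.36 in the transition structure beside a C6-Br4 bond order of 0.51. By bond order, N9-C6 falls short of the largely formed bond that the forecaster pictured.

B: And the lengths, taking C6-Br4 for a start?

A: The reactant has C6-Br4 measuring 1.95 Å at the start of the path, and the saddle point has C6-Br4 measuring 2.53 Å in the transition state. The guess of 2.58 Å for C6-Br4 turned out 0.05 Å too long.

B: The new bond?

A: The product shows N9-C6 of length 1.52 Å in the path's last minimum, set against N9-C6 measuring 2.00 Å at the transition state. The guess of 2.03 Å for N9-C6 lay 0.03 Å too long. The potential mimics ωB97M-V/def2-TZVPD.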